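Question: for the addition of `[H][H]` to the formyl group of `CN([CH:5]=[O:4])C(N)=O`, giving `CN(CO)C(N)=O`, what would a reader of the structures alone forecast for the saddle point and the barrier, and what does the calculation give?

The forecaster thought at once of a four-centre addition of the hydrogen molecule to a carbon-oxygen double bond. It reasoned that such an addition would be forbidden in the orbital sense and would need a tight ring of four atoms. The forecaster pictured the bond between the two hydrogens as substantially broken there, with both new bonds expected to be only partly made. From this picture it guessed a stretched Ha-Hb and a forming C5-Hb of intermediate length. The forecaster argued that the lone pair of the neighbouring nitrogen would feed into the carbonyl group and make hydride delivery to C5 harder than for an aldehyde. It thought that the second acyl group on that nitrogen would take back part of this donation, and it judged that the carbonyl group should remain somewhat deactivated. The forecaster assumed that the product would be a weaker thermodynamic goal than an ordinary alcohol, so that the driving force should be small and the barrier should be pushed up. With considerable bond breaking and little driving force, the transition state was expected to be central, and the barrier was expected to be very high.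

Now the structures as drawn. The labelled reaction is `CN(C(N)=O)[CH:5]=[O:4].[H][H]>>CN(C(N)=O)[CH2:5][OH:4]`. In the reactants C5 is doubly bonded to O4 and carries one hydrogen, and Ha is bonded to Hb. In the product C5 carries Hb and O4 carries Ha. Hence C5-Hb forms, O4-Ha forms and Ha-Hb breaks, while C5-O4 drops to a single bond. The four reacting atoms close a ring of four at the saddle point.

The geometry comes next. At the saddle point the calculation gives C5-Hb at 2.05 Å and O4-Ha at 1.10 Å and Ha-Hb at 1.33 Å at the transition state. For what follows, by bond order is meant the Wiberg bond order in the IAO basis, by charge the IAO charge, at B3LYP-D3(BJ)/def2-SVP on the data set's geometries. The calculation assigns a bond order of 0.19 for C5-Hb at the transition state, a bond order of 0.52 for O4-Ha and a bond order of 0.28 for Ha-Hb. The carbonyl bond itself shows a bond order of 1.23 for C5-O4. On how far each bond has come: C5-Hb stands at 21% of its change in bond order, and O4-Ha stands at 60% of its change in bond order. For the bond of the hydrogen molecule, Ha-Hb stands at 72% of its change in bond order. On the two new bonds: at the transition state, C5-Hb is less advanced than O4-Ha. On the breaking bond and the new bond to carbon: Ha-Hb is further along than C5-Hb at the transition state. Over the whole ring, on average the three forming and breaking bonds stand at 51% of their change in bond order at the transition state, and the calculation gives a synchronicity of 0.71 at the transition state. The charges describe how the two hydrogens differ: the calculation finds Hb with a charge of -0.49 e at the transition state and Ha with a charge of 0.31 e. Their partners in the ring are O4 with a charge of -0.50 e and C5 with a charge of 0.30 e.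

The energies remain. For these, the level is B3LYP-D3/TZVP in the gas phase and the energies are given in electronic energy, unless something else is named; a barrier is counted from the separate reactants, each as the data set optimised it on its own. The saddle point and the energies, at B3LYP-D3/TZVP, come from the RGD1 data set, which assigned the saddle point to this reaction with a trained classifier and reports no path followed from it at a DFT level; ours, on the data set's geometries, are the bond orders and charges, at B3LYP-D3(BJ)/def2-SVP. The calculation gives a barrier of 72.0 kcal/mol in electronic energy at B3LYP-D3/TZVP in the gas phase (above the separate reactants, each as the data set optimised it on its own). Between the two sides it gives a -8.4 kcal/mol reaction energy in electronic energy at B3LYP-D3/TZVP in the gas phase (between the molecules of the two sides, each as the data set optimised it on its own). For the back reaction it gives an 80.4 kcal/mol reverse barrier in electronic energy at B3LYP-D3/TZVP in the gas phase (above the product as the data set optimised it on its own).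

The verdicts, item by item. On the position of the saddle point: the blind forecast that the transition state would be central holds: the saddle point is central. On the bond of the hydrogen molecule: the blind forecast of 1.22 Å for Ha-Hb at the transition state was 0.11 Å too short, which counts as a hit. On the new bond to carbon: the forecast of 1.50 Å for C5-Hb was 0.55 Å too short. On the barrier: the blind forecast of 78.0 kcal/mol for the barrier in electronic energy at B3LYP-D3/TZVP in the gas phase (above the separate reactants, each as the data set optimised it on its own) was 6.0 kcal/mol too high.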